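Which bonds have to be made and broken in `C[CH:7]([CH3:1])[Se@:3](c1ccc(C#N)cc1)=[O:6]>>C[CH:7]=[CH2:1].N#Cc1ccc([Se:3][OH:6])cc1`? H1-O6 has to form, while H1-C1 and C7-Se3 have to break. As drawn, from left to right, this step is a selenoxide syn elimination. What does the reactant hold? It is one molecule built round selenium. Se3 carries the oxygen O6, a benzene ring with a cyano group para to Se3, and an isopropyl group, and the drawing gives Se3 a defined configuration. The isopropyl group is joined to Se3 through C7, which bears one hydrogen and a methyl group besides the methyl carbon C1. H1 is one of the three hydrogens on C1. Where does H1 go? To O6, the oxygen on Se3 in the same molecule, and no outside partner takes part. Two molecules come out. C1-C7 rises to a double bond, Se3-O6 drops to a single bond, and the fragment that leaves Se3 is propene. The other molecule is the aryl selenium species in which O6 now bears the former H1 and Se3 is left with the benzene ring and O6. Barriers from the reactant at its lowest located minimum, in electronic energy, in the gas phase, on geometries optimised at B3LYP-D3(BJ)/def2-SVP. This step's barrier is 16.9 kcal/mol at B3LYP-D3(BJ)/def2-SVP and 25.2 kcal/mol at ωB97M-V/def2-TZVP: it moves by +8.3 kcal/mol. For that change the class's median is +7.8 kcal/mol over 151 steps computed alike; eight of ten lie between +6.2 kcal/mol and +9.4 kcal/mol; this step lies inside that span. The barrier at ωB97M-V/def2-TZVP of a next step computed alike is estimated by its barrier at B3LYP-D3(BJ)/def2-SVP with the class's median added, give or take 1.6 kcal/mol: no fewer than eight of ten counted steps lay within the allowance. If nothing is added, this step's barrier at B3LYP-D3(BJ)/def2-SVP is 8.3 kcal/mol off the one at ωB97M-V/def2-TZVP; the sum with the median is 24.7 kcal/mol, 0.5 kcal/mol the distance left: within the allowance. The 151 steps counted do not include this step.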